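`C[Si](C)(C)[C:2]([CH2:9][CH2:7][C:5](Cl)=[CH2:4])=[CH2:1]`

C4-C1 has to be made and C7-C9 has to be broken in `C[Si](C)(C)[C:2]([CH2:9][CH2:7][C:5](Cl)=[CH2:4])=[CH2:1]>>C[Si](C)(C)[C:2](=[CH2:9])[CH2:1][CH2:4][C:5](Cl)=[CH2:7]`. On the left, C1 is a methylene end doubly bonded to C2, and C2 carries the trimethylsilyl group. C4 is a methylene end doubly bonded to C5, and C5 carries the chlorine. Between C2 and C5 runs the link of C9 and C7, two methylene carbons joined by the bond that must go. The carbons C1, C2, C9, C7, C5 and C4 make an open chain of six, and the new bond joins its two ends. On the right, C1 and C4 are the two methylene carbons between C2 and C5, C9 is the methylene end on C2, and C7 is the methylene end on C5. C5-C7 rises to a double bond, and so does C9-C2. C4-C5 drops to a single bond, and so does C2-C1. As drawn, from left to right, this step is a Cope rearrangement. The molecules on the two sides of this step are the same, though atoms have changed places: the step is degenerate.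

The path is the next thing to read, with C4, C1, C7 and C9 as the atoms to watch. What follows is electronic energy at B3LYP-D3(BJ)/def2-SVP in the gas phase, with each barrier counted from the minimum at the reactant end of the path, wherever nothing else is named. Charges are IAO charges and bond orders are Wiberg bond orders in the IAO basis. How do C4-C1 and C7-C9 stand on the climb? 3% into the stretch of the path in which the bonds change, the electronic energy at B3LYP-D3(BJ)/def2-SVP in the gas phase stands at 10.9 kcal/mol above the minimum at the reactant end of the path; C4-C1 is 2.55 Å long (bond order 0.07), C7-C9 is 1.58 Å long (0.94).

Where does the transition state lie? The transition state is reached at 50% of the stretch of the path in which the bonds change. Early or late is judged here by the bond orders: on average the two forming and breaking bonds have come 49% of their way at the transition state (early under 40%, late over 60%), which makes it central; the place on the way, in per cent of the stretch, is a second measure. At this saddle point the reacting atoms form a ring of six atoms, in the shape of a chair. The path runs in one stage.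

How high is the saddle point? The calculation finds a barrier of 29.5 kcal/mol in electronic energy above the minimum at the reactant end of the path at B3LYP-D3(BJ)/def2-SVP in the gas phase. Beside it stands a barrier of 34.2 kcal/mol in electronic energy above the minimum at the reactant end of the path at ωB97M-V/def2-TZVP//B3LYP-D3(BJ)/def2-SVP in the gas phase.

Do C4-C1 and C7-C9 change together or one after the other? Along the path C7-C9 lags behind C4-C1. Taking the two bonds apart, C4-C1 is half changed at 42% of the stretch of the path in which the bonds change, while C7-C9 is half changed at 59% of that stretch. At the transition state, C7-C9 is less advanced than C4-C1.

C4-C1 and C7-C9 are again the bonds to look at on the far side of the saddle point. 75% into the stretch of the path in which the bonds change, the electronic energy at B3LYP-D3(BJ)/def2-SVP in the gas phase stands at 20.8 kcal/mol above the minimum at the reactant end of the path; C4-C1 is 1.64 Å long (bond order 0.88), C7-C9 is 2.18 Å long (0.23). The path goes on beyond the point at 75% of that stretch: the energy there is still 20.7 kcal/mol above the minimum at the product end of the path. The calculation gives a reaction energy of 0.1 kcal/mol in electronic energy between the minima at the two ends of the path at B3LYP-D3(BJ)/def2-SVP in the gas phase.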